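Every bond survives the step from start to end, every ring keeps its members, and each molecule is drawn the same way on both sides; the two ends differ only in which face of a ring points which way. Each shows the passage of two joined aromatic rings through a common plane. The ring pairs here are a pyrazole with a benzene ring, a purine with a benzene ring, and a pyrazinone with a benzene ring. Both geometries and energies were produced by OrbMol v2 (a neural network potential).

In `Cl[c:2]1cc(c[cH:6][c:3]1-[n:7]1[n:8]c(-c2oc(nn2)C(C)(C)C)c([c:1]1-[c:5]1ccc(cc1)Cl)C(=O)NC1CC1)Cl`, molecule A, a pyrazole bearing a cyclopropyl amide and a tert-butyl oxadiazole holds a dichlorophenyl ring through N7-C3. The amide and the oxadiazole stand on the side of the pyrazole away from N7. Of the four atoms beside the axis of molecule A, N8 is bare, C1 bears an aryl ring, C6 bears a hydrogen and C2 bears a chlorine. Going through the plane brings C1 of molecule A past C6 and N8 past C2. The twist about N7-C3 of molecule A is about 65° at the outset, 4° at the top and about 75° at the finish. At the top, where C1 of molecule A meets C6, C5···H6 is down to 2.22 Å.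

In `c1(Cl)c[c:13]([c:11]([cH:16]c1)-[c:14]1[n:12]c2c([n:10]1-[c:9]1ccc(cc1)Cl)ncnc2NN1CCCCC1)Cl`, molecule B, the same dichlorophenyl ring hangs from the imidazole part of a purine through C14-C11. A piperidine ring joins the pyrimidine part through two linked nitrogens. Around C14-C11 of molecule B, N10 bears an aryl ring, N12 is bare, C13 bears a chlorine and C16 bears a hydrogen. Going through the plane brings N10 of molecule B past C16 and N12 past C13. At the outset the angle between the two ring planes of molecule B is about 65°, at the top 0°, at the finish about 65°. On the edge where N10 of molecule B faces C16, the closest contact at the top is C9···H16 at 2.23 Å. C9-N10 of molecule B turns as well on the way.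

In `[c:19]1(-[c:21]2[n:23](-[c:24]3ccccc3)c(c(n[c:17]2Cl)Cl)=O)[cH:20]ccc[c:18]1[CH3:22]`, molecule C, C19-C21 joins a benzene ring to a pyrazinone. A carbonyl oxygen and a further chlorine complete the pyrazinone. Around C19-C21 of molecule C, C20 bears a hydrogen, C18 bears a methyl group, N23 bears an aryl ring and C17 bears a chlorine. Going through the plane brings C18 of molecule C past N23 and C20 past C17. At the top the angle between the two ring planes of molecule C comes to 16°; it is about 85° at the outset and about 75° at the finish. Where C18 of molecule C passes N23, the nearest approach is H22···C24 at 2.50 Å. N23-C24 of molecule C turns as well on the way.

How do these barriers rank? The potential was built to copy ωB97M-V/def2-TZVPD. The energies follow in the order of the drawings. Gas-phase electronic energy is meant, counted from the starting minimum. The pyrazole case requires a climb of 12.7 kcal/mol to the saddle point for molecule A, and the purine case passes over a climb of 7.4 kcal/mol to the saddle point for molecule B. The pyrazinone case meets a 31.6 kcal/mol barrier for molecule C. Each barrier comes from one starting conformer only. End minus start of molecule A comes to 0.3 kcal/mol, and the two count as level. Each molecule has one computed saddle point here, and more may exist. The end minus the start of molecule B comes to 0.0 kcal/mol, and the two count as level. The barriers rise in the order molecule B, molecule A, molecule C. The end minus the start of molecule C comes to 0.1 kcal/mol, and the two count as level. The molecules differ in more than the groups beside the axis.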